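In `COc1cccc([C:4]2=[CH:7][C@@H:8]3O[C@H:9]2[CH:2]=[CH:3]3)c1>>COc1cccc(-[c:4]2[cH:7][cH:8]o[cH:9]2)c1.[CH:3]#[CH:2]` the bonds that have to break are C8-C3 and C9-C2, and everything else is a change of bond order among atoms already joined.

As drawn, from left to right, this step is a retro-Diels-Alder loss of an alkyne from a 7-oxanorbornadiene to a furan.

Start with the reactant, `COc1cccc([C:4]2=[CH:7][C@H:8]3[CH:3]=[CH:2][C@@H:9]2O3)c1`, and walk round its carbon skeleton. Six carbons make up one ring: C4, C7, C8, C3, C2 and C9. An oxygen atom bridges C8 and C9, which makes these two carbons the bridgeheads, and each of them also carries one hydrogen. The skeleton holds two double bonds as drawn, one between C4 and C7 and the other between C2 and C3. Each bridgehead is bonded to one carbon of each double bond: C8 to C7 and C3, C9 to C4 and C2.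

Now look at what sits on those atoms. C4 carries the one substituent in the molecule, a phenyl ring with a methoxy group meta to the carbon bonded to C4. That places the aryl group on an alkene carbon right next to the bridgehead C9. C7, the other carbon of that alkene, carries one hydrogen and is bonded to the bridgehead C8. C2 and C3 carry one hydrogen each and nothing else, so the alkene that leaves is the unsubstituted one.

Then take the bonds in turn. C8-C3 breaks. C9-C2 breaks. This frees C2 and C3 as the alkyne `C#C`, and the link between them goes from a double bond to a triple bond. The atoms left behind are O, C8, C7, C4 and C9, a five-membered ring that is already present in the reactant and ends up as the furan `COc1cccc(-[c:4]2[cH:7][cH:8]o[cH:9]2)c1`. In that ring C8-C7 rises to a double bond, C4-C9 rises to a double bond, and C7-C4 drops to a single bond. The oxygen keeps its two bonds to C8 and C9 from start to finish. The aryl group stays on C4, which in the furan has C7 and C9 as its ring neighbours, and the methoxy group is untouched.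

At the top of the path, how far have C8-C3 and C9-C2 got?

How far a bond has come means the share that it has made of its change in Wiberg bond order between the path's two ends; energies are electronic, at B3LYP-D3(BJ)/def2-SVP, in the gas phase, counted from the minimum at the reactant end of the path.

The step has a barrier of 36.9 kcal/mol and a reaction energy of +11.0 kcal/mol.

The saddle point has C8-C3 at 2.23 Å (bond order 0.36) and C9-C2 at 2.10 Å (bond order 0.42).

There the two breaking bonds have come 60% of their way on the mean; in its class, 90 steps computed alike, the median is 60% and eight of ten lie between 59% and 62%: this step lies at that median.

Cut in two at their median reaction energy, +11.2 kcal/mol, these steps stand so: the less uphill half has its saddle points at a median of 60%, the other half at 61%: within a point of each other: in this class the two halves do not part; this step is of the less uphill half.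

Its class beside two others computed alike, in the order of their median reaction energies; each gives that median and the median of how far the bonds have come at the saddle points: 120 steps of the kind an epoxidation of an alkene by a peracid (the Prilezhaev reaction): -52.6 kcal/mol, 28%; 120 steps of the kind a propargyl Claisen-type [3,3]-sigmatropic rearrangement to an allene: -24.9 kcal/mol, 38%; this step's own class, 90 steps: +11.2 kcal/mol, 60%.

On a next step of this step's class allow for 2 points to either side of the class's median: eight of ten or more of its steps lie within that.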